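`C/[CH:9]=[CH:4]/[CH:1]=[CH:2]/CO.N#C[CH:7]=[CH2:6]>>C[C@@H:9]1[CH:4]=[CH:1][C@H:2](CO)[CH2:6][C@@H:7]1C#N`

`CO/[CH:2]=[CH:1]/[CH:4]=[CH:9]/C.N#C[CH:7]=[CH2:6]>>CO[C@@H:2]1[CH:1]=[CH:4][C@H:9](C)[C@H:7](C#N)[CH2:6]1`

Taken from left to right as drawn, the one reaction is a Diels-Alder reaction and so is the other.

Both members start from the same partner, an alkene with C7 carrying the cyano group and C6 as its methylene end. Both also have a chain of four carbons, C9, C4, C1 and C2, with a methyl group on C9. On the left-hand side, C9-C4 and C1-C2 are double bonds in that chain, and C7-C6 is a double bond in the partner. On the right-hand side, each member is one molecule, built on a six-membered ring of carbons that runs C9, C4, C1, C2, C6, C7. Two bonds form: C9-C7 closes one end of the new piece of ring, and C2-C6 closes the other. C4-C1, single on the left, rises to a double bond. C9-C4, C1-C2 and C7-C6 each drop to a single bond.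

One group differs, and it sits on C2. In the hydroxymethyl member, C2 carries a carbon that bears a hydroxyl group. In the methoxy member, C2 carries an oxygen that bears a methyl group. On both sides of each reaction, the group stands directly on an atom whose bonds change. On the right-hand side, C6 lies between C2 and the carbon with the cyano group.

The same structures, those optimised at B3LYP-D3(BJ)/def2-SVP, are used at both levels; which member has the lower, that is the more negative, reaction energy is said only for differences above 1.0 kcal/mol; a reaction energy is, for both members, the difference between the separate, relaxed molecules of the two sides, left-hand side subtracted from right-hand side; the four reaction energies are electronic energies, computed for the gas phase.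

The reaction energies at B3LYP-D3(BJ)/def2-SVP are -43.7 kcal/mol (the hydroxymethyl member) and -37.4 kcal/mol (the methoxy member); the two differ by 6.3 kcal/mol, with the hydroxymethyl member the lower.

At B3LYP-D3(BJ)/def2-TZVP the hydroxymethyl member shows a reaction energy of -36.7 kcal/mol, the methoxy member one of -31.6 kcal/mol, so that the hydroxymethyl member lies 5.1 kcal/mol lower.

The methoxy member's reaction energy less the hydroxymethyl member's equals the energy of an exchange on paper, in which the methoxy member's reaction runs forwards and the hydroxymethyl member's backwards.

From B3LYP-D3(BJ)/def2-SVP to B3LYP-D3(BJ)/def2-TZVP, +7.0 kcal/mol is the shift of the hydroxymethyl member's reaction energy and +5.8 kcal/mol that of the methoxy member's: the difference goes from +6.3 kcal/mol to +5.1 kcal/mol, a change of 1.2 kcal/mol.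

Within the class (3,580 counted pairs from 3,825 reactions), signs aside, the median is 7.7 kcal/mol for a reaction energy's shift and 0.4 kcal/mol for a difference's change, and 0.9 kcal/mol bounds the change in eight pairs out of ten; for the 2,304 pairs that can be ranked at B3LYP-D3(BJ)/def2-SVP, the ranking at B3LYP-D3(BJ)/def2-TZVP is the same in 2,049, reversed in 27 and too close to call in 228; this pair is part of that count.

Looking ahead to the next pair of this class, estimate the difference at B3LYP-D3(BJ)/def2-TZVP by the one at B3LYP-D3(BJ)/def2-SVP; eight times out of ten the two lie within 0.9 kcal/mol; in 2,049 of the 2,304 ranked pairs the lower member stays the same; single reaction energies are shifted at least twice as much, 7.7 kcal/mol against 0.4 kcal/mol in the median; the counts compare one setting with the other and give no verdict on either level.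

Carried over unchanged, this pair's difference would be off by 1.2 kcal/mol, outside the 0.9 kcal/mol allowed; and the hydroxymethyl member keeps the lower reaction energy from B3LYP-D3(BJ)/def2-SVP to B3LYP-D3(BJ)/def2-TZVP.

How often such an estimate holds was counted on some computed cases of the class; for further cases it may hold less often.

The reaction energies are better taken from ωB97M-V/def2-TZVP, which on the same geometries gives -46.5 kcal/mol for the hydroxymethyl member and -41.5 kcal/mol for the methoxy member.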